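In the reactant `[CH2:2]=[CH:4][C@@H:9]([S:5][C:8]#[N:3])C1CCCC1`, C9 bears a cyclopentyl ring of five carbons, the sulfur S5 and an alkene arm made of C4 and the methylene end C2. S5 carries the cyano group, with C8 joined to N3 by a triple bond. The step as drawn is `C1CCC([C@@H:9]([CH:4]=[CH2:2])[S:5][C:8]#[N:3])C1>>C1CCC(/[CH:9]=[CH:4]\[CH2:2][N:3]=[C:8]=[S:5])C1`.

As drawn, from left to right, this step is a [3,3]-sigmatropic rearrangement of an allylic cyanate or thiocyanate to an isocyanate or isothiocyanate.

Reading the two sides against each other, N3-C2 forms and S5-C9 breaks. C4-C2 drops to a single bond and C9-C4 rises to a double bond, while C8-S5 gains double-bond character and C8-N3 drops from a triple to a double bond. The reacting atoms C9, C4, C2, N3, C8 and S5 form a ring of six atoms at the transition state. On the product side, the cyclopentyl ring sits on an internal cis alkene.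

The forecaster reasoned that the cyclopentyl group would stabilise partial positive character at C9 as the bond to sulfur stretched. A weak breaking bond should also ease the shift. For the energy of the whole step, the forecaster reasoned that the cumulated double bonds of the isothiocyanate would be collectively stronger than the bonds of the thiocyanate. A gain from the more substituted alkene was expected as well, and the cis geometry should take some of that gain back.

Now the height of the climb. Barriers are counted from the reactant at its lowest located minimum; unless something else is named they are given in electronic energy, in the gas phase, at ωB97M-V/def2-TZVP//B3LYP-D3(BJ)/def2-SVP. For the saddle point, the calculation arrives at a 26.6 kcal/mol barrier in electronic energy above the reactant at its lowest located minimum at ωB97M-V/def2-TZVP//B3LYP-D3(BJ)/def2-SVP in the gas phase. The blind forecast of 25.0 kcal/mol for the barrier in electronic energy above the reactant at its lowest located minimum at ωB97M-V/def2-TZVP//B3LYP-D3(BJ)/def2-SVP in the gas phase was 1.6 kcal/mol too low, which counts as a hit.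

The same saddle point can be quoted in other kinds of energy. Zero-point energy comes in first, with a 26.4 kcal/mol barrier in electronic energy with zero-point energy above the reactant at its lowest located minimum at ωB97M-V/def2-TZVP//B3LYP-D3(BJ)/def2-SVP in the gas phase. Enthalpy brings a 25.9 kcal/mol barrier in enthalpy above the reactant at its lowest located minimum at ωB97M-V/def2-TZVP//B3LYP-D3(BJ)/def2-SVP in the gas phase.

The free energy of activation is the free-energy difference between the saddle point and the reactant, the quantity that enters a rate expression.

The harmonic treatment yields a 27.4 kcal/mol barrier in free energy (harmonic, 1 atm) above the reactant at its lowest located minimum at ωB97M-V/def2-TZVP//B3LYP-D3(BJ)/def2-SVP in the gas phase. Grimme's handling of the low modes yields a 27.0 kcal/mol barrier in free energy (low modes after Grimme, 1 atm) above the reactant at its lowest located minimum at ωB97M-V/def2-TZVP//B3LYP-D3(BJ)/def2-SVP in the gas phase. The standard state comes last, with a 27.0 kcal/mol barrier in free energy (low modes after Grimme, 1 M) above the reactant at its lowest located minimum at ωB97M-V/def2-TZVP//B3LYP-D3(BJ)/def2-SVP in the gas phase.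

What remains is where the step leads. The path ends at a reaction energy of -3.5 kcal/mol in electronic energy between the minima at the two ends of the path at ωB97M-V/def2-TZVP//B3LYP-D3(BJ)/def2-SVP in the gas phase. The geometry level has a reaction energy of -12.0 kcal/mol in electronic energy between the minima at the two ends of the path at B3LYP-D3(BJ)/def2-SVP in the gas phase. The relaxed molecules give a reaction energy of -3.2 kcal/mol in electronic energy between the separate, relaxed molecules of the two sides at ωB97M-V/def2-TZVP//B3LYP-D3(BJ)/def2-SVP in the gas phase. The blind forecast of -10.0 kcal/mol for the reaction energy in electronic energy between the separate, relaxed molecules of the two sides at ωB97M-V/def2-TZVP//B3LYP-D3(BJ)/def2-SVP in the gas phase was 6.8 kcal/mol too low.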